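Four bonds to hydrogen have to change in `[BH3-:7][NH3+:5].CCC[CH:2]=[O:9]>>[BH2:7][NH2:5].CCC[CH2:2][OH:9]`: H5-O9 and H7-C2 form, while H5-N5 and B7-H7 break. As drawn, from left to right, this step is a transfer of two hydrogens from an amine borane to a carbonyl group. The amine borane, `[BH3-:7][NH3+:5]`, has two heavy atoms, boron B7 joined to nitrogen N5. Each of them carries three hydrogens, and the drawing puts a formal negative charge on B7 and a formal positive charge on N5. Of the three hydrogens on B7, the one that moves is called H7; of the three on N5, the one that moves is called H5. The other hydrogens on these two atoms stay in place in the drawn product. The second partner, `CCC[CH:2]=[O:9]`, is butanal, a straight chain of four carbons that ends in the carbonyl group. Its carbon C2 bears one hydrogen, a propyl group and a double bond to O9, and O9 bears nothing else. H7 goes from boron to C2, and H5 goes from nitrogen to O9, in the same step. C2-O9 drops to a single bond. One product, `CCC[CH2:2][OH:9]`, is butanol: C2 now bears two hydrogens and the propyl group beside O9, and O9 bears the former H5 as a hydroxyl group. The other, `[BH2:7][NH2:5]`, has B7 joined to N5, each with two hydrogens and neither with a formal charge. On geometries from B3LYP-D3(BJ)/def2-SVP throughout: electronic energies in the gas phase, with barriers from the complex of the two partners. Counted from the separated molecules this step's barrier at B3LYP-D3(BJ)/def2-SVP is negative, -0.3 kcal/mol: the two first bind to a complex 12.2 kcal/mol below them, and the saddle point still lies below where they started; so the barriers here count from that complex. Keep basis-set superposition in mind: with a double-zeta basis, partners that sit close use each other's basis functions, so the complex and the saddle point both come out a few kcal/mol too low relative to the separated molecules. 11.9 kcal/mol at B3LYP-D3(BJ)/def2-SVP, 12.8 kcal/mol at B3LYP-D3(BJ)/def2-TZVP: this step's barrier moves by +0.9 kcal/mol between the two. In its class, 155 steps computed alike, the same change comes to +1.4 kcal/mol in the median and to between +0.7 kcal/mol and +1.9 kcal/mol in eight of ten: this step lies inside that span. Add the class's median to a barrier at B3LYP-D3(BJ)/def2-SVP: in eight of ten or more of these steps the sum lay within 0.7 kcal/mol of the barrier at B3LYP-D3(BJ)/def2-TZVP; on a next step of the class allow for as much. This step's own sum, 13.3 kcal/mol, misses its barrier at B3LYP-D3(BJ)/def2-TZVP by 0.5 kcal/mol: within the allowance; with nothing added the two barriers lie 0.9 kcal/mol apart; this step is itself among the 155 steps counted.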